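Let me start with what is drawn. One molecule is `O=[C:4]=[CH:9]Cl`. C4 stands in the middle of a chain of three atoms, with a double bond to its oxygen and a double bond to C9. C9 carries a chlorine and a hydrogen. The other molecule is `CC(C)[CH:5]=[O:8]`. C5 carries a hydrogen and an isopropyl group, and O8 is its carbonyl oxygen.

The product is `CC(C)[C@@H:5]1[O:8][C:4](=O)[C@@H:9]1Cl`. It holds a four-membered ring. Now I trace the new connections. C9-C5 forms. C4-O8 forms. C9-C4 drops to a single bond. C5-O8 drops to a single bond. All of this belongs to the same step.

So I have my questions. How high is the saddle point of this step? From which starting point do I count it? Does the figure change when the level changes?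

I need an energy now. Note the convention: what follows is electronic energy at ωB97M-V/def2-TZVP on geometries from B3LYP-D3(BJ)/def2-SVP in the gas phase wherever nothing else is named, with each barrier counted from the separated molecules. The calculation gives a 17.0 kcal/mol barrier in electronic energy above the separated molecules at ωB97M-V/def2-TZVP//B3LYP-D3(BJ)/def2-SVP in the gas phase. I take that as my reference figure and move on.

Next, the zero. Two partners offer a second starting point. From there, the step has a 21.3 kcal/mol barrier in electronic energy above the complex of the two partners at ωB97M-V/def2-TZVP//B3LYP-D3(BJ)/def2-SVP in the gas phase.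

I put the same question to the level that produced the geometries. Counted from the complex of the two partners the barrier in electronic energy at B3LYP-D3(BJ)/def2-SVP in the gas phase is 6.0 kcal/mol higher than counted from the separated molecules. Keep basis-set superposition in mind: with a double-zeta basis, partners that sit close use each other's basis functions, so the complex and the saddle point both come out a few kcal/mol too low relative to the separated molecules.

That settles what I can say on the zero. Now the level, with the geometries held fixed. Side by side, on the geometries optimised at B3LYP-D3(BJ)/def2-SVP, the saddle point's and those of the minima on both sides, the barrier in electronic energy above the separated molecules in the gas phase comes to 13.3 kcal/mol at B3LYP-D3(BJ)/def2-SVP, 18.0 kcal/mol at M06-2X/def2-TZVP, 18.7 kcal/mol at ωB97X-D/6-311+G(d,p), 19.1 kcal/mol at ωB97X-D/def2-TZVP and 17.0 kcal/mol at ωB97M-V/def2-TZVP.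

I still want each shift against the geometry's own level, so I take them one at a time. I begin with the Minnesota functional: going from B3LYP-D3(BJ)/def2-SVP to M06-2X/def2-TZVP//B3LYP-D3(BJ)/def2-SVP, in electronic energy in the gas phase, raises the barrier, counted from the separated molecules, by 4.8 kcal/mol. Next, going from B3LYP-D3(BJ)/def2-SVP to ωB97X-D/6-311+G(d,p)//B3LYP-D3(BJ)/def2-SVP, in electronic energy in the gas phase, raises the barrier, counted from the separated molecules, by 5.4 kcal/mol. And for the remaining one, going from B3LYP-D3(BJ)/def2-SVP to ωB97X-D/def2-TZVP//B3LYP-D3(BJ)/def2-SVP, in electronic energy in the gas phase, raises the barrier, counted from the separated molecules, by 5.8 kcal/mol.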